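`N#CC[C@@H:7]1[CH:9]=[CH:8][O:6]1>>N#CC/[CH:7]=[CH:9]/[CH:8]=[O:6]`

`C[Si](C)(C)[C@H:7]1[CH:9]=[CH:8][O:6]1>>C[Si](C)(C)/[CH:7]=[CH:9]/[CH:8]=[O:6]`

Taken from left to right as drawn, the one reaction is a four-electron ring opening of a 2H-oxete and so is the other.

The single change between the two structures is the group on C7: a cyanomethyl group in the cyanomethyl member, a trimethylsilyl group in the trimethylsilyl member. On the left-hand side of each reaction stands a four-membered ring of O6, C7, C9 and C8, with a double bond between C8 and C9. On the right-hand side stands an open chain, an unsaturated aldehyde with C8 as its carbonyl carbon. In both reactions O6-C7 breaks and the ring is gone, C8-C9 drops to a single bond, O6-C8 rises to a double bond, and C9-C7 rises to a double bond. The changed group sits directly on C7 on each side: on the left-hand side on the ring carbon that holds O6, on the right-hand side on a carbon of the double bond to C9. It is bonded there through its methylene carbon in the cyanomethyl member and through silicon in the trimethylsilyl member.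

Only the kind of energy changes; level and medium stay B3LYP-D3(BJ)/def2-SVP and the gas phase; reactants and products keep the structures optimised at B3LYP-D3(BJ)/def2-SVP, where their harmonic frequencies are computed as well; a reaction energy is, for both members, the difference between the reactant and the product, each at its lowest located minimum, left-hand side subtracted from right-hand side; which member has the lower, that is the more negative, reaction energy is said only for differences above 1.0 kcal/mol; each free energy is that of ideal gases at 1 atm and 298.15 K.

In electronic energy the reaction energy of the cyanomethyl member is -27.3 kcal/mol and that of the trimethylsilyl member -30.5 kcal/mol; the trimethylsilyl member's reaction energy is the lower of the two, by 3.2 kcal/mol.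

In free energy, -28.8 kcal/mol is computed as the reaction energy of the cyanomethyl member, -31.7 kcal/mol as that of the trimethylsilyl member: a difference of 2.9 kcal/mol, and the trimethylsilyl member lies lower.

The difference, the trimethylsilyl member's reaction energy less the cyanomethyl member's, is itself a reaction energy: that of a formal exchange, the trimethylsilyl member's reaction run forwards and the cyanomethyl member's run backwards.

From electronic energy to free energy, -1.5 kcal/mol is the shift of the cyanomethyl member's reaction energy and -1.2 kcal/mol that of the trimethylsilyl member's: the difference goes from -3.2 kcal/mol to -2.9 kcal/mol, a change of 0.3 kcal/mol.

For this class the count runs over 368 pairs, which draw on 264 reactions: signs aside, the median is 1.4 kcal/mol for a reaction energy's shift and 0.4 kcal/mol for a difference's change, and 0.7 kcal/mol bounds the change in eight pairs out of ten; a lower member is named in electronic energy in 303 pairs; in free energy that member stays lower in 290, gives way in none, and the call is too close in 13; that count includes this pair.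

In the case of one more pair from this class, the difference in electronic energy is kept as the estimate in free energy, with 0.7 kcal/mol either way covering eight cases out of ten; the lower member stays the lower in 290 of 303 pairs that can be ranked; one reaction energy alone shifts by 1.4 kcal/mol in the median, at least double the 0.4 kcal/mol of a difference; whether the harmonic treatment is right in itself, these counts do not say.

This pair: a change of 0.3 kcal/mol in the difference, within the 0.7 kcal/mol that covers eight pairs in ten; and the trimethylsilyl member keeps the lower reaction energy from electronic energy to free energy.

How often such an estimate holds was counted on some computed cases of the class; for further cases it may hold less often.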